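Let us begin with what the forecaster has in front of it: the structures, the bonds that change, the level and the medium, and no number from the calculation. We put the reaction on the board: `O(C)c1c(OC)cc(cc1)C[C@@H](C)[C@@H](C)C[c:6]1ccc([c:2](O)[cH:5]1)OC.[CH3:1]>>c1(OC)ccc(C[C@H]([C@@H](C)C[C:6]2[C@H:5]([C:2](C(OC)=CC=2)O)[CH3:1])C)cc1OC`. What happens here is an addition of a small carbon radical to a ring carbon of a six-membered aromatic ring. On the left we have the substrate and the methyl radical. In the substrate C5 is a ring carbon bearing hydrogen, flanked by C2, which bears the hydroxyl group, and C6, which bears the side chain. On the right C5 carries the new methyl group, so C5-C1 is the new bond, and C5-C2 and C6-C5 are drawn as single bonds.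

The forecaster expected a ring radical with the unpaired electron spread over C2, C6 and the ring carbon para to C5. It expected an exothermic step but thought that giving up the aromatic ring should still impose a barrier. It reasoned that methyl should act as a nearly neutral radical with small polar effects. The forecaster judged that the hydroxyl group on C2 should stabilise the developing radical and that the alkyl group on C6 should help mildly. It thought that those two groups should bring the barrier somewhat below the value for plain benzene. The large flexible substrate might also attract the incoming radical a little. The forecaster concluded that such a step should have an early transition state. It expected the forming C5-C1 bond to stay long there, with only slight pyramidalisation at C5.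

Now for the energies. Counting starts at the separated molecules, in gas-phase electronic energy. The origin of both geometries and energies is a neural network potential named OrbMol v2. The saddle point gets its number on the board, and we write a barrier of 7.6 kcal/mol. The blind forecast of 7.0 kcal/mol for the barrier turned out 0.6 kcal/mol too low. Across the whole step we note a -17.8 kcal/mol reaction energy, between the isolated, relaxed molecules of both sides. The path began from a single initial conformer.

Now the lengths, taken picture by picture, with the two ring bonds at C5 in view. We begin with C5-C2 of length 1.38 Å at the path's reactant end and C6-C5 at 1.40 Å at the start of the path. The second picture holds C5-C2 at 1.40 Å at the transition state and C6-C5 at 1.42 Å at the saddle point. The third picture holds C5-C2 at 1.49 Å at the path's product end, C6-C5 at 1.51 Å at the product end of the path and C5-C1 at 1.55 Å at the path's end. The one length that remains for the board is C5-C1 at 2.19 Å at the transition state. The guess of 2.27 Å for C5-C1 turned out 0.08 Å too long. The potential imitates ωB97M-V in def2-TZVPD. To agree with DFT on steps of this kind, the energy of the separated reactants was raised by four tenths of a kcal/mol.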